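Start with what the drawings settle. The two dienes, `[CH2:9]=[CH:1]/[CH:8]=[CH:5]/C` and `[CH2:9]=[CH:1]/[CH:8]=[CH:5]/F`, differ in one group: the methyl member has a methyl group on C5, and the fluoro member has a fluorine atom there. Both meet the same partner, `[CH2:6]=[CH:7]C(=O)OCC#N`, which carries its ester group on C7 and ends in an unsubstituted methylene at C6. Two bonds form, C9-C6 and C5-C7. The changed group stands directly on an atom that gains a bond, and C7, its new neighbour, holds the ester group. In both members the reacting atoms form a ring of six atoms at the transition state, which is endo, with the ester carbonyl group s-cis to the reacting double bond beside it.

What should such an exchange do to the barrier? The forecaster reasoned that a methyl group would donate electrons and raise the occupied orbital of the diene. It argued that fluorine would give a smaller activation, because its inductive pull should depress that orbital. The forecaster expected a small penalty for methyl beside the ester at the forming C5-C7 bond. It judged that penalty to be smaller than the electronic advantage of methyl. It concluded that the methyl member should have the lower barrier, and it guessed a size for the gap.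

Unless something else is named, an energy here is an electronic energy at ωB97M-V/def2-TZVP on geometries from B3LYP-D3(BJ)/def2-SVP in the gas phase, and a barrier is counted from the separated molecules. On the order of the two members, the blind forecast that the methyl member would have the lower barrier holds: the barrier in electronic energy above the separated molecules at ωB97M-V/def2-TZVP//B3LYP-D3(BJ)/def2-SVP in the gas phase for the fluoro member, 14.2 kcal/mol, is higher than that for the methyl member, 13.1 kcal/mol. The blind forecast of 1.5 kcal/mol for the gap by which the methyl member would lie below the other, both barriers taken in electronic energy above the separated molecules at ωB97M-V/def2-TZVP//B3LYP-D3(BJ)/def2-SVP in the gas phase, came out 0.4 kcal/mol too large, which counts as a hit.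

What does the exchange of the group come to in the calculation? The barrier in electronic energy above the separated molecules at ωB97M-V/def2-TZVP//B3LYP-D3(BJ)/def2-SVP in the gas phase of the fluoro member lies 1.1 kcal/mol above that of the methyl member.

A gap between barriers leaves open what each saddle point looks like. The charges are IAO charges and the bond orders are of Wiberg's kind, in the IAO basis, at B3LYP-D3(BJ)/def2-SVP. The bond to ask about is C5-C7, on the carbon that carries the changed group. In the optimised structures, C5-C7 at the transition state of the methyl member, 2.58 Å, is longer than that bond at the transition state of the fluoro member, 2.52 Å. And what of the remote bond at the unsubstituted end? For that one, C9-C6 at the transition state of the methyl member, 2.02 Å, is shorter than that bond at the transition state of the fluoro member, 2.06 Å. How do the two bonds stand against each other within one member? At the transition state of the methyl member, C9-C6 is further along than C5-C7, and at the transition state of the fluoro member, C5-C7 is less advanced than C9-C6. Where on the path does each saddle point lie? The transition state is early in both members.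

What sits on the reacting atoms? On the atom that bears the exchanged group, the charge on C5 at the transition state of the methyl member, -0.07 e, is more negative than that at the transition state of the fluoro member, 0.19 e. And the three other carbons that gain a bond? The two members are about the same in the charge on C9, the charge on C6 and the charge on C7, all at the transition state.

Where does each member end up? As computed, the reaction energy in electronic energy between the separate, relaxed molecules of the two sides at ωB97M-V/def2-TZVP//B3LYP-D3(BJ)/def2-SVP in the gas phase for the fluoro member, -47.6 kcal/mol, is lower than that for the methyl member, -45.2 kcal/mol.

Does the C5-C7 distance at the transition state go along with the barrier?

In this pair the lower barrier in electronic energy above the separated molecules at ωB97M-V/def2-TZVP//B3LYP-D3(BJ)/def2-SVP in the gas phase goes with the longer C5-C7 distance at the transition state.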